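The 4-methoxyphenyl member: `COc1ccc(/[N:5]=[CH:1]/[CH:4]=[C:2](/C)[CH3:7])cc1>>COc1ccc([NH:5]/[CH:1]=[CH:4]\[C:2](C)=[CH2:7])cc1`

The cyclopropyl member: `C/[C:2]([CH3:7])=[CH:4]/[CH:1]=[N:5]/C1CC1>>C[C:2](=[CH2:7])/[CH:4]=[CH:1]\[NH:5]C1CC1`

As drawn, from left to right, either reaction is a [1,5] sigmatropic shift of hydrogen from a methyl group, cis to the imine carbon and facing the lone pair of nitrogen, to the nitrogen of a 1-azadiene, giving a dienamine.

Same in both: a chain of N5, C1, C4 and C2, with N5 double-bonded to C1, C1 single-bonded to C4, and C4 double-bonded to C2. C2 carries two methyl groups. C7 is the carbon of the one that reacts, and H7 is one of its hydrogens. The other methyl group stays untouched on C2. One bond forms, H7-N5, and one breaks, H7-C7. Along the chain, C7-C2 rises to a double bond, C4-C1 rises to a double bond, C2-C4 drops to a single bond and C1-N5 drops to a single bond.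

The one changed group is the substituent on N5, so it sits directly on an atom that gains a bond. The 4-methoxyphenyl member has a benzene ring there, joined through a ring carbon, with a methoxy group at the para position. The cyclopropyl member has a three-membered carbon ring, also joined through a ring carbon. Each product is a dienamine: N5 holds the former H7, the changed group and C1, while C2 holds the remaining methyl group and C7 as a methylene end.

Two barriers that lie 1.0 kcal/mol or less apart count as too close to call; the barriers are given at B3LYP-D3(BJ)/def2-SVP, in the gas phase, all of them; one set of geometries, from B3LYP-D3(BJ)/def2-SVP, serves both kinds of energy, and the harmonic frequencies come from there too; for either member a barrier is the height above the reactant at its lowest located minimum; the zero-point-corrected energy is the electronic energy plus the zero-point energy of the harmonic vibrations.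

In electronic energy one finds a barrier of 25.8 kcal/mol for the 4-methoxyphenyl member and of 28.6 kcal/mol for the cyclopropyl member: the two lie 2.8 kcal/mol apart, and the 4-methoxyphenyl member has the lower barrier.

In the zero-point-corrected energy, the 4-methoxyphenyl member has a barrier of 23.0 kcal/mol and the cyclopropyl member one of 25.9 kcal/mol; the gap is 2.9 kcal/mol, and the lower barrier is the 4-methoxyphenyl member's.

The change from electronic energy to the zero-point-corrected energy moves the 4-methoxyphenyl member's barrier by -2.8 kcal/mol and the cyclopropyl member's by -2.7 kcal/mol; taken as the cyclopropyl member's barrier less the 4-methoxyphenyl member's, the gap is +2.8 kcal/mol in electronic energy and +2.9 kcal/mol in the zero-point-corrected energy, a move of 0.1 kcal/mol.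

Over 59 counted pairs, made of 47 reactions of this class, a barrier's move has a median size of 2.8 kcal/mol, a gap's move one of 0.1 kcal/mol, and eight of ten gaps move by no more than 0.2 kcal/mol; where the gap is called in electronic energy, in 44 pairs, the order holds in the zero-point-corrected energy in 43, turns in none and is too close to call in 1; this pair is one of those counted.

If a further pair of this class is in question, the gap in electronic energy stands for the gap in the zero-point-corrected energy, give or take 0.2 kcal/mol in eight cases of ten; a barrier by itself moves by 2.8 kcal/mol in the median, at least twice as far as a gap (0.1 kcal/mol); the 0.2 kcal/mol comes from the spread of the gaps' moves and says nothing of the error of the harmonic treatment.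

This pair's own move of the gap, 0.1 kcal/mol, lies within the 0.2 kcal/mol that covers eight cases of ten; the pair's order holds: the 4-methoxyphenyl member has the lower barrier in electronic energy and in the zero-point-corrected energy.

How often such an estimate holds was counted on some computed cases of the class; for further cases it may hold less often.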